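`C[C:7](=[CH:2][CH-:9][N+:3](C1CCC1)=[CH2:8])[CH3:6]>>C[C:7](/[CH:2]=[CH:9]\[N:3](C1CCC1)[CH3:8])=[CH2:6]`

`C[C:7](=[CH:2][CH-:9][N+:3](c1ccc([N+](=O)[O-])cc1)=[CH2:8])[CH3:6]>>C[C:7](/[CH:2]=[CH:9]\[N:3](c1ccc([N+](=O)[O-])cc1)[CH3:8])=[CH2:6]`

Taken from left to right as drawn, each of the two reactions is a [1,6] shift of hydrogen from a methyl group, cis to the dipole on the far carbon of the vinyl group, to the methylene end of a vinyl azomethine ylide, giving an N-methyl-1-aminodiene.

The cyclobutyl member and the 4-nitrophenyl member share one labelled chain, C6, C7, C2, C9, N3 and C8, and the same bond changes along it. On the left-hand side of each reaction stands the ylide: N3 bears a positive formal charge and C9 a negative one, and C7 carries two methyl groups, one of which is C6 with H6 on it. On the right-hand side stands the aminodiene, in which N3 and C9 carry no formal charge and C8 is a methyl group on N3. The right-hand side has the bond H6-C8, which the left-hand side lacks, and H6-C6 is gone. C6-C7 rises to a double bond, and C2-C9 rises to a double bond, with C7 and N3 cis across it on the right-hand side. C7-C2 drops to a single bond, and N3-C8 drops to a single bond.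

The one group that is changed stands on N3, on both sides of each reaction, and N3 is itself an atom whose bonds change. Its attached carbon lies one bond from N3 and two bonds from C8 and C9. The cyclobutyl group is a saturated ring of four carbons. In the 4-nitrophenyl member a benzene ring is attached through one ring carbon, and the nitro group stands on the ring carbon opposite, away from every atom whose bonds change.

Reaction energies are ranked with their signs, the more negative being the lower, and not ranked at 1.0 kcal/mol or less apart; at neither level is a structure relaxed again: reactants and products stand as optimised at B3LYP-D3(BJ)/def2-SVP; right-hand side less left-hand side, taken between the reactant and the product, each at its lowest located minimum: that is either member's reaction energy; the reaction energies compared are electronic ones, for the gas phase.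

The cyclobutyl member has a reaction energy of -21.7 kcal/mol at M06-2X/def2-TZVP, the 4-nitrophenyl member one of -32.1 kcal/mol; the two differ by 10.4 kcal/mol, with the 4-nitrophenyl member the lower.

For the reaction energy at ωB97M-V/def2-TZVP the calculation returns -23.7 kcal/mol for the cyclobutyl member and -33.2 kcal/mol for the 4-nitrophenyl member; the two differ by 9.5 kcal/mol, with the 4-nitrophenyl member the lower.

The difference, the 4-nitrophenyl member's reaction energy less the cyclobutyl member's, is what a formal exchange would cost or give: the 4-nitrophenyl member's reaction forwards together with the cyclobutyl member's backwards.

The step from M06-2X/def2-TZVP to ωB97M-V/def2-TZVP changes the reaction energy of the cyclobutyl member by -2.0 kcal/mol and that of the 4-nitrophenyl member by -1.1 kcal/mol; the difference reads -10.4 kcal/mol at M06-2X/def2-TZVP and -9.5 kcal/mol at ωB97M-V/def2-TZVP and so changes by 0.9 kcal/mol.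

For 58 counted pairs from 63 reactions of the class, the median sizes are 1.4 kcal/mol for the shift of a reaction energy and 0.5 kcal/mol for the change of a difference; in eight pairs out of ten the change stays at 1.1 kcal/mol or less; ranking is possible at M06-2X/def2-TZVP for 51 pairs: at ωB97M-V/def2-TZVP the ranking comes out the same in 49, opposite in none, too close to call in 2; this pair is one of the pairs counted for the class.

For a pair of the class that was not counted, the difference at M06-2X/def2-TZVP is kept as the estimate at ωB97M-V/def2-TZVP, with 1.1 kcal/mol either way covering eight cases out of ten; the ranking is kept in 49 of 51 ranked pairs; one reaction energy alone shifts by 1.4 kcal/mol in the median, at least double the 0.5 kcal/mol of a difference; the counts compare one setting with the other and give no verdict on either level.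

Held against that rule, this pair's difference changes by 0.9 kcal/mol, within the rule's 1.1 kcal/mol; at M06-2X/def2-TZVP as at ωB97M-V/def2-TZVP, the lower reaction energy belongs to the 4-nitrophenyl member.

How often such an estimate holds was counted on some computed cases of the class; for further cases it may hold less often.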